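How well can somebody who sees only the structures foresee the barrier and the transition state of this step?

Let us begin with what the forecaster had. It saw the drawn structures, the bonds that change, the level, the medium and what was asked; it saw no number of the calculation. The step as drawn is `CS(=O)(=O)[N:3]=[N+:9]=[N-:7].CO[C:1](C)=[CH2:6]>>CO[C@:1]1(C)[N:7]=[N:9][N:3](S(C)(=O)=O)[CH2:6]1`. As drawn, from left to right, this step is a 1,3-dipolar cycloaddition of an azide to an alkene. Partner A is `CS(=O)(=O)[N:3]=[N+:9]=[N-:7]`, which bears N3, N7 and N9, and partner B is `[CH2:6]=[C:1](C)OC`, which bears C1 and C6.

Read the drawing before anything else. N3 carries the methylsulfonyl group, N9 is the middle nitrogen, and N7 is the terminal one. C1 carries the methoxy group and a methyl group, and C6 is the methylene end of the double bond. Two bonds form, N3-C6 and N7-C1, and a ring of five atoms closes. C6-C1 and N3-N9 each drop to a single bond.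

Now follow the forecaster's reasoning. The forecaster reasoned that the methoxy group on C1 would push density onto C6. It reasoned that the sulfonyl group would make partner A strongly electron-poor. The forecaster expected the occupied orbital of partner B to pair with the empty orbital of partner A. It reasoned, mistakenly, that this empty orbital would be concentrated on N3, which would make N3 the natural target of C6; in an azide that orbital is in fact larger on the terminal nitrogen, here N7. C1 was thought to be the less nucleophilic carbon, and, on that mistaken view of the azide, N7 was thought to be the poorer electrophile, though it is the more electrophilic end. The forecaster expected N3-C6 to be markedly shorter than N7-C1 at the transition state.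

The forecaster argued that putting the methoxy-bearing carbon on the terminal nitrogen would be a poorly matched orientation, so the barrier should be somewhat higher than on the best path of this pair. The forecaster reasoned that a loss of entropy would add to the electronic barrier when counted as free energy from the separated molecules. From these parts it guessed one figure for the barrier. It expected a strongly exergonic ring closure with substantial bond formation already present at the saddle point, and it judged the transition state to be central.

Now to what the calculation gives. The level is ωB97M-V/def2-TZVP//B3LYP-D3(BJ)/def2-SVP in the gas phase, the energies are given in free energy (low modes after Grimme, 1 M) and a barrier is counted from the separated molecules, unless something else is named. The path runs in one stage.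

The energy account starts with the partners themselves: it takes 31.1 kcal/mol of electronic energy to distort partner A into its transition-state shape at B3LYP-D3(BJ)/def2-SVP in the gas phase. Partner B needs 8.7 kcal/mol of electronic energy to distort partner B into its transition-state shape at B3LYP-D3(BJ)/def2-SVP in the gas phase. Against these two stands an electronic interaction energy of -24.6 kcal/mol between the two distorted partners at the transition state at B3LYP-D3(BJ)/def2-SVP in the gas phase. The 31.1 kcal/mol of electronic energy to distort partner A, the 8.7 kcal/mol of electronic energy to distort partner B and the electronic interaction energy of -24.6 kcal/mol between them add up to the barrier of 15.2 kcal/mol in electronic energy above the separated molecules at B3LYP-D3(BJ)/def2-SVP in the gas phase. The step as a whole faces a barrier of 36.8 kcal/mol in free energy (low modes after Grimme, 1 M) above the separated molecules at ωB97M-V/def2-TZVP//B3LYP-D3(BJ)/def2-SVP in the gas phase. The blind forecast of 29.0 kcal/mol for the barrier in free energy (low modes after Grimme, 1 M) above the separated molecules at ωB97M-V/def2-TZVP//B3LYP-D3(BJ)/def2-SVP in the gas phase came out 7.8 kcal/mol too low. Beyond the saddle point lies the closed ring, with a reaction energy that comes to -11.4 kcal/mol in free energy (low modes after Grimme, 1 M) between the separate, relaxed molecules of the two sides at ωB97M-V/def2-TZVP//B3LYP-D3(BJ)/def2-SVP in the gas phase.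

Next comes the geometry, one new bond at a time. The product has N3-C6 measuring 1.47 Å at the product end of the path, and the optimised saddle point has N3-C6 measuring 2.12 Å at the transition state. The forecast of 2.05 Å for N3-C6 came out 0.07 Å too short, which counts as a hit. For the other new bond, the product has N7-C1 measuring 1.50 Å at the product end of the path, and the saddle point has N7-C1 measuring 2.18 Å at the transition state. The forecast of 2.45 Å for N7-C1 came out 0.27 Å too long.

What remains is the look of the transition state, and for that we need electrons as well as distances. By bond order is meant the Wiberg bond order in the IAO basis, by charge the IAO charge, at B3LYP-D3(BJ)/def2-SVP. Between the two partners, partner B has given up 0.21 e of charge at the transition state, and partner A has taken up 0.21 e of charge at the transition state. Among the frontier orbitals, the gap from the HOMO of partner B to the LUMO of partner A at B3LYP-D3(BJ)/def2-SVP, 4.1 eV, is smaller than the gap from the HOMO of partner A to the LUMO of partner B at B3LYP-D3(BJ)/def2-SVP, 9.2 eV. The new bonds stand at a bond order of 0.36 for N3-C6 at the transition state and a bond order of 0.32 for N7-C1. The bonds already present in the partners stand at a bond order of 1.30 for N3-N9, a bond order of 1.42 for C6-C1 and a bond order of 2.12 for N9-N7. The two forming bonds have made 35% of their change in bond order on average. The blind forecast that the transition state would be central does not hold: the saddle point is early.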